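The nitrile oxide `C=C[C:5]#[N+:8][O-:9]` carries a vinyl group on C5, the carbon of its C5-N8 triple bond. N8 bears a formal positive charge, and O9, the terminal atom, bears a formal negative charge. The imine `C/[CH:3]=[N:4]/c1ccccc1` has a double bond between C3 and N4: C3 bears a methyl group and one hydrogen, and N4 bears a phenyl group, drawn on the opposite side of that double bond from the methyl group. The step as drawn is `C=C[C:5]#[N+:8][O-:9].C/[CH:3]=[N:4]/c1ccccc1>>C=C[C:5]1=[N:8][O:9][C@@H:3](C)[N:4]1c1ccccc1`. The step drawn here, read from left to right, is a 1,3-dipolar cycloaddition of a nitrile oxide to an imine.

Two bonds form, and each joins an end of the nitrile oxide to an atom of the imine. C5-N4 forms between the carbon of the nitrile oxide and the nitrogen of the imine, and O9-C3 forms between the oxygen of the nitrile oxide and the carbon of the imine. C5-N8, drawn as a triple bond in the nitrile oxide, is drawn as a double bond in the product, and N4-C3 drops to a single bond. At the saddle point the reacting atoms C5, N8, O9, C3 and N4 form a ring of five atoms.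

The product `C=C[C:5]1=[N:8][O:9][C@@H:3](C)[N:4]1c1ccccc1` is one molecule with a new five-membered ring. In it, C5 bears the vinyl group, N4 and its double bond to N8, while O9 is bonded to N8 and C3, and N4 bears the phenyl group between C5 and C3. The formal charges of N8 and O9 are gone. C3 now bears the methyl group, one hydrogen, O9 and N4, and it is a stereocentre, drawn with one configuration.

Both barriers are electronic energies in the gas phase, counted from the separated molecules, on geometries from B3LYP-D3(BJ)/def2-SVP. -2.9 kcal/mol: by so much this step's barrier moves from M06-2X/def2-TZVP, 10.8 kcal/mol, to ωB97M-V/def2-TZVP, 7.9 kcal/mol. Over 57 steps of the class, computed alike, that change has a median of -2.5 kcal/mol; its middle eight tenths run from -3.3 kcal/mol to -1.6 kcal/mol: this step lies inside that span. A next step of this class computed alike: its barrier at M06-2X/def2-TZVP plus the class's median, give or take 0.9 kcal/mol, is what to expect at ωB97M-V/def2-TZVP: it held in eight of ten or more of these steps. For this step the sum is 8.3 kcal/mol and the barrier at ωB97M-V/def2-TZVP 7.9 kcal/mol: 0.4 kcal/mol apart, within the allowance; without the median added the miss is 2.9 kcal/mol; this step is one of the 57 steps counted.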